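`C/[C:2]([CH3:3])=[CH:5]/[CH:7]=[N:1]/c1ccc(C#N)cc1`

H3-N1 has to form and H3-C3 has to break in `C/[C:2]([CH3:3])=[CH:5]/[CH:7]=[N:1]/c1ccc(C#N)cc1>>C[C:2](=[CH2:3])/[CH:5]=[CH:7]\[NH:1]c1ccc(C#N)cc1`. The step drawn here, read from left to right, is a [1,5] sigmatropic shift of hydrogen from a methyl group, cis to the imine carbon and facing the lone pair of nitrogen, to the nitrogen of a 1-azadiene, giving a dienamine. The molecule on the left is an imine of a branched unsaturated aldehyde, with the double bond C7-N1 at one end of the chain and the double bond C2-C5 next to it. The reacting methyl carbon is C3, and H3 is one of its three hydrogens. C2 bears a second methyl group as well, drawn trans to C7. On N1 sits a benzene ring with a cyano group in the para position, and across C7-N1 that ring is drawn trans to C5. The molecule on the right is the dienamine, an open chain with a methylene end at C3 and a nitrogen that bears H3 beside the same ring. Between the carbon that gives up H3 and the nitrogen that takes it lie C2, C5 and C7. Along that chain the double bonds change places: C3-C2 rises to a double bond, C2-C5 drops to a single bond, C5-C7 rises to a double bond, and C7-N1 drops to a single bond. The new double bond C5-C7 is drawn with C2 and N1 cis. Geometries, harmonic frequencies and energies are all computed at B3LYP-D3(BJ)/def2-SVP in the gas phase; each reaction energy is the difference between the reactant and the product, each at its lowest located minimum: what the product side has, less what the reactant side has; throughout this class one molecule becomes another; each species counts as an ideal gas at 1 atm, 298.15 K. A correction of +1.1 kcal/mol leads from this step's reaction energy of 1.0 kcal/mol in electronic energy to 2.1 kcal/mol in free energy. The entropy term alone comes to +0.3 kcal/mol: as many molecules leave as entered, and what changes is mostly vibration; the remaining +0.8 kcal/mol of the correction comes from zero-point energy and thermal enthalpy. Taking every class together, over 14,077 computed steps in which one molecule becomes another, none larger than 26 non-hydrogen atoms, the correction has a median of 0.0 kcal/mol, and four in five lie between -1.7 kcal/mol and +2.8 kcal/mol; so a step of no known class is estimated by its electronic reaction energy unchanged, with 2.8 kcal/mol as the margin. Narrowed to this class (71 counted steps) the median correction is +1.2 kcal/mol and four in five fall between +0.7 kcal/mol and +2.0 kcal/mol; the step told here stands inside that range. The finer rule puts the reaction energy in free energy of a further step of the class at its electronic reaction energy plus 1.2 kcal/mol, margin 0.8 kcal/mol (how far that range reaches from its median); both margins are on the correction between the two kinds of energy, neither on the level's own error. This step by the coarser rule: 1.0 kcal/mol unchanged, against 2.1 kcal/mol from the calculation, a gap of 1.1 kcal/mol, inside that rule's margin of 2.8 kcal/mol. By the class's rule the estimate is 1.0 kcal/mol plus 1.2 kcal/mol, or 2.2 kcal/mol: a gap of 0.1 kcal/mol to the computed 2.1 kcal/mol, inside that rule's margin of 0.8 kcal/mol; of the two the class's rule lands nearer.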